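In the reactant `N/[CH:7]=[C:3](\N)[NH:8][N:2]=O` the carbon atoms C7 and C3 are joined by a double bond. C7 carries one hydrogen and an amino group. C3 carries a second amino group and the nitrogen N8, which holds one hydrogen and is bonded to N2, the nitrogen of a nitroso group. In the product `N[CH:7]1[C:3](N)([N:2]=O)[NH:8]1` the atoms C7, C3 and N8 make up a three-membered ring, and the nitroso group stands on C3 beside the amino group that was already there. Reading one structure against the other gives the list of changes. N8-C7 forms and closes the small ring. C3-N2 forms and N8-N2 breaks, so the nitroso group passes from nitrogen to the neighbouring carbon. C3-C7 drops to a single bond. At the saddle point the reacting atoms N8, N2, C3 and C7 form a ring of four atoms. How high is the barrier of such a step, what does the step cost from one minimum to the other, and how does each number depend on the level named with it? For the convention of the energies, barriers are counted from the minimum at the reactant end of the path; unless something else is named they are given in electronic energy, in the gas phase, at B3LYP-D3(BJ)/def2-SVP. On the geometry's own level the optimised structures yield a barrier of 51.8 kcal/mol in electronic energy above the minimum at the reactant end of the path at B3LYP-D3(BJ)/def2-SVP in the gas phase. The product end of the path corresponds to a reaction energy in electronic energy between the minima at the two ends of the path at B3LYP-D3(BJ)/def2-SVP in the gas phase that comes to 18.8 kcal/mol. What is the part of the dispersion term in this barrier? Here at B3LYP-D3(BJ)/def2-SVP, in electronic energy, the D3(BJ) dispersion term lowers the barrier, counted from the minimum at the reactant end of the path, by 1.1 kcal/mol. With that term left out, the single points show a barrier of 52.9 kcal/mol in electronic energy above the minimum at the reactant end of the path at B3LYP/def2-SVP//B3LYP-D3(BJ)/def2-SVP in the gas phase, and beside it stands a reaction energy in electronic energy between the minima at the two ends of the path at B3LYP/def2-SVP//B3LYP-D3(BJ)/def2-SVP in the gas phase that comes to 19.5 kcal/mol. The next level in the series changes both parts of its name, and the single points there amount to a barrier of 55.8 kcal/mol in electronic energy above the minimum at the reactant end of the path at M06-2X/def2-TZVP//B3LYP-D3(BJ)/def2-SVP in the gas phase. As for the shift, set against B3LYP-D3(BJ)/def2-SVP, M06-2X/def2-TZVP//B3LYP-D3(BJ)/def2-SVP raises the barrier, counted from the minimum at the reactant end of the path, by 4.0 kcal/mol, both in electronic energy in the gas phase. For the two minima the same level has a reaction energy in electronic energy between the minima at the two ends of the path at M06-2X/def2-TZVP//B3LYP-D3(BJ)/def2-SVP in the gas phase that comes to 11.9 kcal/mol. The remaining level leads to a barrier of 53.7 kcal/mol in electronic energy above the minimum at the reactant end of the path at ωB97M-V/def2-TZVP//B3LYP-D3(BJ)/def2-SVP in the gas phase. In this case set against B3LYP-D3(BJ)/def2-SVP, ωB97M-V/def2-TZVP//B3LYP-D3(BJ)/def2-SVP raises the barrier, counted from the minimum at the reactant end of the path, by 1.9 kcal/mol, both in electronic energy in the gas phase. The two ends of the path are then separated by a reaction energy in electronic energy between the minima at the two ends of the path at ωB97M-V/def2-TZVP//B3LYP-D3(BJ)/def2-SVP in the gas phase that comes to 12.8 kcal/mol.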